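Look at the reactant with me, `[H]/N=C\[CH2:2][CH2:5][CH:4]=[C:7]=[CH:6]N`, and see what sits on the reacting atoms. C2 carries the hydrogen H2 and is attached to the imine carbon. C5 is a methylene group that links C2 to C4. C4, C7 and C6 make up an allene, and the outer allene carbon C6 bears an amino group. Count round from H2 through C2, C5, C4, C7 and C6 and you have six atoms, the ring of the transition state.

Which bonds must change? C6-H2 forms. H2-C2 breaks. C4-C5 breaks, so the molecule falls into two pieces. C2-C5 rises to a double bond, and that gives `[H]/N=C\[CH:2]=[CH2:5]`. C4-C7 rises to a triple bond and C6-C7 drops to a single bond, so the other fragment is `[CH:4]#[C:7][CH2:6]N`, in which C6 now carries the former H2.

What would you expect from the structures alone? A forecaster who saw no numbers reasoned that breaking a carbon-carbon bond while a hydrogen crosses the ring should cost a good deal of energy. It thought that the amino group on C6 would help that carbon take up the hydrogen. It also thought that the imine next to C2 would support the growing double bond, so it expected a barrier under that of a plain hydrocarbon. On timing, the forecaster pictured the hydrogen about midway between C2 and C6 at the top, so the two bonds to H2 should change together. The forecaster expected a single passage with no hidden intermediate, and it expected a central transition state.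

Now walk the path from the reactant end. Two conventions before any number: by bond order is meant the Wiberg bond order in the IAO basis, by charge the IAO charge; and barriers are counted from the minimum at the reactant end of the path; unless something else is named they are given in electronic energy, in the gas phase, at B3LYP-D3(BJ)/def2-SVP.

Where do H2 and the C4-C5 link stand partway up the climb? The calculation finds that at 26% of the stretch of the path in which the bonds change the electronic energy at B3LYP-D3(BJ)/def2-SVP in the gas phase is 41.1 kcal/mol above the minimum at the reactant end of the path, with C6-H2 at 1.60 Å (bond order 0.19), H2-C2 at 1.23 Å (0.70), C4-C5 at 1.79 Å (0.83).

Where does the top come? According to the calculation, the transition state comes at 49% of the stretch of the path in which the bonds change. How high is it? The calculation gives a barrier in electronic energy above the minimum at the reactant end of the path at B3LYP-D3(BJ)/def2-SVP in the gas phase that comes to 57.7 kcal/mol. Beside it stands a barrier in electronic energy above the minimum at the reactant end of the path at ωB97M-V/def2-TZVP//B3LYP-D3(BJ)/def2-SVP in the gas phase that comes to 61.6 kcal/mol. On the height: the blind forecast of 37.0 kcal/mol for the barrier in electronic energy above the minimum at the reactant end of the path at B3LYP-D3(BJ)/def2-SVP in the gas phase lies 20.7 kcal/mol under the calculated value.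

What of the position of that top? Here the blind forecast that the transition state would be central does not hold: judged by how far the bond changes have come, the transition state is late.

Next, look at how the three bonds compare at the saddle point itself. The calculation says that at the transition state, C4-C5 is less advanced than C6-H2, and that H2-C2 is further along than C4-C5 at the transition state. On the sequence of the two bonds to H2: the blind forecast that the two bonds would change together along the path is left without a verdict here.

How many stages does the path have? On that, the forecast that the path would run in one stage holds: the path has a single stage.

Finally, go to the product end and look at the former H2 on C6 and at the gap between C4 and C5. There the calculation finds that at 98% of the stretch of the path in which the bonds change the electronic energy at B3LYP-D3(BJ)/def2-SVP in the gas phase is 45.2 kcal/mol above the minimum at the reactant end of the path, with C6-H2 at 1.11 Å (bond order 0.87), H2-C2 at 2.07 Å (0.04), C4-C5 at 2.50 Å (0.07).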